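The forecaster thought of a formyl group hopping from one ring atom to its neighbour. In `N[C:7]1([CH:3]=O)[N:5]=[CH:8][CH:1]=[N:6]1` the ring carbon C7 carries an amino group and the formyl carbon C3, and it stands between the ring nitrogens N5 and N6 in a ring of five atoms. In `N[c:7]1[n:5]([CH:3]=O)[cH:8][cH:1][n:6]1` the formyl carbon is attached to N5. The bond C7-C3 breaks and the bond C3-N5 forms.

What would the saddle point look like? The forecaster pictured a bridged arrangement in which the migrating carbon would be partly bound to both of its partners at once. It reasoned that a carbonyl carbon should accept the extra contact readily. The forecaster argued that the amino nitrogen and N6 could feed electron density to the carbon being vacated, so that positive character arising there should be stabilised. The lone pair on N5 was thought to be well placed for the new bond.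

Where on the path would that saddle point lie? The forecaster judged that the product ring should be conjugated all the way round, and it reasoned that the step should therefore release a good deal of energy. From this the forecaster concluded that the transition state would be early, with the breaking bond expected to be only somewhat stretched and the forming bond expected to be still long. For the barrier, the forecaster expected a value below that of an uncatalysed acyl shift from carbon to carbon.

Now the geometry. In the optimised saddle point the reacting atoms C7, C3 and N5 form a ring of three atoms, with C3-N5 measuring 1.91 Å at the transition state. On that distance, the forecast of 2.00 Å for C3-N5 was 0.09 Å too long, which counts as a hit.

The other side of the triangle starts from C7-C3 measuring 1.58 Å at the reactant end of the path. The calculation finds C7-C3 measuring 1.92 Å at the transition state. The forecast of 1.88 Å for C7-C3 was 0.04 Å too short, which counts as a hit.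

How high is the climb? A word on conventions comes in at this point: unless something else is named, an energy here is an electronic energy at M06-2X/def2-TZVP on geometries from B3LYP-D3(BJ)/def2-SVP in the gas phase, and a barrier is counted from the minimum at the reactant end of the path. The migration then has an 11.5 kcal/mol barrier in electronic energy above the minimum at the reactant end of the path at M06-2X/def2-TZVP//B3LYP-D3(BJ)/def2-SVP in the gas phase. As to this height, the blind forecast of 28.0 kcal/mol for the barrier in electronic energy above the minimum at the reactant end of the path at M06-2X/def2-TZVP//B3LYP-D3(BJ)/def2-SVP in the gas phase was 16.5 kcal/mol too high.

How far have the two bonds come at the top? For what comes next, bond orders are Wiberg bond orders in the IAO basis and charges are IAO charges, at B3LYP-D3(BJ)/def2-SVP. By this count C7-C3 has covered 57% of the way to its product bond order at the transition state, while C3-N5 has covered 31% of the way to its product bond order. The computed mean is this: on average the two forming and breaking bonds stand at 44% of their change in bond order. Regarding the place of the saddle point on the path, the blind forecast that the transition state would be early does not hold: this is a central transition state.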